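`C[S@:2](=[O:1])[CH2:5][CH2:9]C(=O)c1ccccc1>>C[S:2][OH:1].O=C(c1ccccc1)[CH:9]=[CH2:5]`

`C[S@:2](=[O:1])[CH2:5][CH2:9]C(F)(F)F>>C[S:2][OH:1].FC(F)(F)[CH:9]=[CH2:5]`

Each of the two reactions drawn here, read from left to right, is a sulfoxide syn elimination.

The single change sits at the end of the chain on S2: C9 carries a benzoyl group in the 3-oxo-3-phenylpropyl member and a trifluoromethyl group in the 3,3,3-trifluoropropyl member. Everything else in the two drawings is identical. Each molecule is a methyl sulfoxide: S2 bears a methyl group and O1, plus the chain that runs from S2 through C5 to C9. C5 is a methylene carbon, and C9 holds H9, one further hydrogen and the changed group.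

Bonds, same for both members: H9-O1 forms, H9-C9 breaks and C5-S2 breaks. In the drawn products, C9-C5 rises to a double bond and S2-O1 drops to a single bond. Note for later: the changed group is attached directly to C9, an atom that loses a bond, and C9 is two bonds away from S2.

Products: S2 keeps its methyl group and O1, and H9 ends up on O1, which gives methanesulfenic acid from both members. The second product is an alkene with C5 as its methylene end: phenyl vinyl ketone from the 3-oxo-3-phenylpropyl member, trifluoropropene from the 3,3,3-trifluoropropyl member.

Two barriers that lie 1.0 kcal/mol or less apart count as too close to call; both members' barriers are counted from the reactant at its lowest located minimum; the geometries come from B3LYP-D3(BJ)/def2-SVP for both levels; every barrier below is an electronic energy in the gas phase.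

At M06-2X/def2-TZVP the barrier is 23.0 kcal/mol for the 3-oxo-3-phenylpropyl member and 32.4 kcal/mol for the 3,3,3-trifluoropropyl member: the two lie 9.4 kcal/mol apart, and the 3-oxo-3-phenylpropyl member has the lower barrier.

At ωB97M-V/def2-TZVP the calculation gives 24.7 kcal/mol for the 3-oxo-3-phenylpropyl member and 33.9 kcal/mol for the 3,3,3-trifluoropropyl member, a gap of 9.2 kcal/mol with the 3-oxo-3-phenylpropyl member as the lower.

The change from M06-2X/def2-TZVP to ωB97M-V/def2-TZVP moves the 3-oxo-3-phenylpropyl member's barrier by +1.7 kcal/mol and the 3,3,3-trifluoropropyl member's by +1.5 kcal/mol; the gap between the two, counted as the 3,3,3-trifluoropropyl member's barrier less the 3-oxo-3-phenylpropyl member's, changes from +9.4 kcal/mol to +9.2 kcal/mol, by 0.2 kcal/mol.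

Over 72 counted pairs, made of 66 reactions of this class, the median size of a barrier's move is 1.7 kcal/mol, that of a gap's move 0.1 kcal/mol; 0.4 kcal/mol or less is the move of eight gaps in ten; among the 55 pairs with a called gap at M06-2X/def2-TZVP the order is the same at ωB97M-V/def2-TZVP for 55, the other way round for none and too close to call for none; this pair is one of those counted.

For a further pair of this class, the estimate of the gap at ωB97M-V/def2-TZVP is the gap at M06-2X/def2-TZVP, to within 0.4 kcal/mol in eight cases of ten; a single barrier is another matter: its median move, 1.7 kcal/mol, is at least twice the gap's, 0.1 kcal/mol; the 0.4 kcal/mol comes from the spread of the gaps' moves and says nothing of the error of either level.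

For this pair the gap's move is 0.2 kcal/mol: within the 0.4 kcal/mol that covers eight cases of ten; the 3-oxo-3-phenylpropyl member has the lower barrier at M06-2X/def2-TZVP and at ωB97M-V/def2-TZVP alike: the order holds.

How often such an estimate holds was counted on some computed cases of the class; for further cases it may hold less often.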